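Groups first. On the nitrile oxide `C1CC1[C:4]#[N+:2][O-:8]`, C4 carries a cyclopropyl ring, and that ring is the one substituent on the reacting part of this molecule. C4 is triply bonded to N2, N2 carries the positive formal charge, and O8, bound to N2, carries the negative one. The chain of reacting atoms here is C4, N2, O8, with a carbon at one end and an oxygen at the other.

The partner is cyclopropene, `C1[CH:5]=[CH:3]1`. C5 and C3 share the double bond, and each has one hydrogen. An unlabelled methylene carbon stands next to both of them and closes a ring of three atoms. Without the labels, C5 and C3 cannot be told apart.

The whole step as drawn: `C1CC1[C:4]#[N+:2][O-:8].C1[CH:5]=[CH:3]1>>C1CC1[C:4]1=[N:2][O:8][C@H:3]2C[C@@H:5]12`. Two bonds form here: C4-C5 is a new bond, and O8-C3 is a new bond. In the same step, C4-N2 goes from a triple to a double bond and C5-C3 drops to a single bond. At the transition state, C4, N2, O8, C3 and C5 make a ring of five atoms.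

The product is `C1CC1[C:4]1=[N:2][O:8][C@H:3]2C[C@@H:5]12`, and it has no formal charges. It is bicyclic: a ring of five atoms, running C4, N2, O8, C3, C5, shares the C5-C3 edge with a ring of three atoms. The methylene carbon stays in that small ring, bridging C3 and C5. The cyclopropyl group stays on C4, which is now doubly bonded to N2. C3 ends up carrying O8, and C5 ends up carrying C4, and each keeps its hydrogen.

54 reactions that we have computed ourselves make up a card of this reaction's class: each, as drawn, a 1,3-dipolar cycloaddition of a nitrile oxide to an alkene, each with a path that joins its two ends; all of them pair a nitrile oxide with a cyclopropene. A barrier counts from the separated molecules; all energies are electronic, at ωB97M-V/def2-TZVP//B3LYP-D3(BJ)/def2-SVP in the gas phase. The card's median barrier is 9.7 kcal/mol, and eight of ten of its barriers lie between 8.6 kcal/mol and 12.7 kcal/mol. Tried on its own members, each left out in turn, the median of the others misses the calculated barrier by 1.4 kcal/mol on the mean; 70% of these estimates lie within two kcal/mol. The card's estimate for this reaction, made without it, comes to 9.7 kcal/mol. The barrier from the calculation itself is 9.4 kcal/mol. That lies inside the span of the card's middle eight tenths. At 0.3 kcal/mol too high, the estimate's miss is smaller than the card's mean error of 1.4 kcal/mol. At the saddle point, C4-C5: between 2.26 Å and 2.31 Å in eight of ten of the card's reactions, 2.28 Å by the card's estimate, 2.27 Å in the calculation; O8-C3: between 2.35 Å and 2.52 Å in eight of ten of the card's reactions, 2.43 Å by the card's estimate, 2.41 Å in the calculation. The saddle point is early, judged by how far the bond changes have come.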